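`C#[C:9][C:4](=O)O.C[CH:8]=[CH2:3]`

A carboxylic acid group and a carbon-carbon triple bond stand on neighbouring carbons, C4 and C9, of propiolic acid, and a methyl group sits on C8 of propene, whose double bond has C3 at its other end, in the reaction `C#[C:9][C:4](=O)O.C[CH:8]=[CH2:3]>>C#[C:9][CH:8](C)[CH2:3][C:4](=O)O`. The bonds that change in this step: two carbon-carbon bonds form, a carbon-carbon bond breaks and a carbon-carbon double bond becomes a single bond; the members of its class, steps that start from two molecules, drawn from a public data set and recomputed here, share this pattern. In the steps of one class the same bonds change and the same ones share an atom; the members have at most 10 non-hydrogen atoms. In propiolic acid C4 is the carboxyl carbon: it bears a carbonyl oxygen and a hydroxyl group, and its remaining bond goes to C9. C9 is the inner carbon of the triple bond, and the outer carbon of that triple bond bears one hydrogen. In propene C8 bears the methyl group and one hydrogen, and C3 is a methylene end with two hydrogens. C4-C9 breaks, parting the carboxyl carbon from the alkyne carbon. C3-C4 forms between that carboxyl carbon and the methylene end of propene. C8-C9 forms between the alkyne carbon and the propene carbon that carries the methyl group. C8-C3 drops to a single bond. At the saddle point C8, C9, C4 and C3 make up a ring of four atoms. In the product C3 is a methylene group bearing the carboxylic acid group, and C8 bears the methyl group, one hydrogen and the ethynyl group. Measured from the separated molecules, the two barriers share one level, B3LYP-D3(BJ)/def2-SVP, which also gave geometries and harmonic frequencies; each gas counts as ideal, 1 atm, 298.15 K; in this class two molecules meet at the saddle point. The Gibbs free energy of activation is the electronic barrier plus the changes in zero-point energy and thermal enthalpy, plus the entropy term, which is minus the temperature times the change in entropy. This step's barrier goes from 67.7 kcal/mol in electronic energy to 79.7 kcal/mol in free energy: by +12.0 kcal/mol. At the saddle point the two partners travel and tumble as one body; the free motion that is lost shows in the entropy term, +12.8 kcal/mol by itself. 186 of this class's steps give a median correction of +13.8 kcal/mol; their middle four fifths span +12.2 kcal/mol to +15.2 kcal/mol; the step told here lies under that range. An estimate for a further step of the class: its electronic barrier and 13.8 kcal/mol on top, give or take 1.6 kcal/mol; at least four counted steps in five bear that out. 67.7 kcal/mol plus 13.8 kcal/mol makes 81.5 kcal/mol; computed: 79.7 kcal/mol; the gap, 1.8 kcal/mol, lies outside the margin.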